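At the reactant end of the path stands `[H]/N=[C:8](\N=[C-:2]\C)[N+:6](N)(N)[CH3:7]`. The nitrogen N6 carries a formal positive charge and four substituents: the methyl carbon C7, two amino groups and the carbon C8. From C8 a nitrogen leads on to C2, a carbon with a formal negative charge that also bears a methyl group of its own. Plus and minus sit in one molecule, three bonds apart along the chain from N6 to C2.

The product is `[H]/N=[C:8](\N=[C:2](C)[CH3:7])[N:6](N)N`. Reading one drawing against the other, the methyl group has changed its place. The bond C7-N6 breaks, and the bond C7-C2 forms. Both formal charges are gone in the product, and C2 now bears two methyl groups. The methyl carbon is the only atom that changes its neighbours.

Three questions are open. How high does the energy go while C7 travels from N6 to C2? Where on the way does the transition state lie? And where do the atoms stand at the two ends of the stretch in which the bonds change?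

Two conventions are needed for what comes next. For the bonds, the bond orders are of Wiberg's kind, in the IAO basis and the charges are IAO charges. For the energies, the level is B3LYP-D3(BJ)/def2-SVP in the gas phase and the energies are given in electronic energy, unless something else is named; a barrier is counted from the minimum at the reactant end of the path.

Look at C7 near the start of the stretch, and at its distances to the nitrogen that it leaves and to the carbon that it is bound for. In the calculation, at 2% of the stretch of the path in which the bonds change the electronic energy at B3LYP-D3(BJ)/def2-SVP in the gas phase is 23.4 kcal/mol above the minimum at the reactant end of the path, with C7-C2 at 2.60 Å (bond order 0.07), C7-N6 at 1.61 Å (0.88).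

The next thing to ask is where the top of the path lies. According to the computed path, the transition state comes at 24% of the stretch of the path in which the bonds change. There, at 24% of the stretch of the path in which the bonds change the electronic energy at B3LYP-D3(BJ)/def2-SVP in the gas phase is 35.7 kcal/mol above the minimum at the reactant end of the path, with C7-C2 at 2.53 Å (bond order 0.36), C7-N6 at 1.92 Å (0.52). Judged by how far the bond changes have come, the transition state is early.

How high is that top? The path itself has a barrier in electronic energy above the minimum at the reactant end of the path at B3LYP-D3(BJ)/def2-SVP in the gas phase that comes to 35.7 kcal/mol. A single-point energy on the same geometries yields a barrier in electronic energy above the minimum at the reactant end of the path at ωB97M-V/def2-TZVP//B3LYP-D3(BJ)/def2-SVP in the gas phase that comes to 39.9 kcal/mol.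

Does the methyl group rest anywhere between its two partners? On this, the path runs in one stage.

How far along is each of the two bonds when its change reaches the midpoint? For the bond to nitrogen, C7-N6 is half changed at 26% of the stretch of the path in which the bonds change. For the bond to carbon, C7-C2 is half changed at 35% of that stretch.

What remains is the product end of the stretch. The things to look at are again the two distances from C7, the bond orders that go with them, and the energy against the starting minimum. Close to that end, at 99% of the stretch of the path in which the bonds change the electronic energy at B3LYP-D3(BJ)/def2-SVP in the gas phase is 37.4 kcal/mol below the minimum at the reactant end of the path, with C7-C2 at 1.81 Å (bond order 0.93), C7-N6 at 2.55 Å (0.01).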